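In `COc1ccc([N@@+:1](C)([CH2:3][C:9]#[CH:6])[O-:5])cc1>>COc1ccc([N:1](C)[O:5][CH:6]=[C:9]=[CH2:3])cc1` the bonds to be made and broken are C6-O5, which forms, and C3-N1, which breaks. As drawn, from left to right, this step is a [2,3] shift of propargylamine N-oxides to O-allenyl hydroxylamines.

What does nitrogen carry in the reactant? N1 bears four different groups: a methyl group, an aryl ring with a methoxy group para to N1, the oxygen O5, and the propargyl chain through C3. As drawn, N1 has a formal positive charge and O5 a formal negative charge, and the molecule as a whole is neutral.

What does the chain look like? C3 is a methylene carbon bonded to N1 and C9. C9 is joined by a triple bond to C6, the terminal carbon, which bears one hydrogen. O5 and C6 have no bond between them in the reactant.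

What is new in the product? The new bond C6-O5 links the oxygen to the carbon that was terminal in the alkyne. C9-C3 rises to a double bond, and C6-C9 is drawn as a double bond in the product. C9 is the central carbon of an allene. C3 is a methylene end bearing two hydrogens and no nitrogen, and N1 and O5 carry no formal charge.

In this class one molecule passes through the saddle point; its barriers here are measured from the reactant at its lowest located minimum, at B3LYP-D3(BJ)/def2-SVP, on that level's own geometries and harmonic frequencies, the gas ideal at 1 atm, 298.15 K. Zero-point energy, thermal enthalpy and entropy all change on the way up; the first two changes, and minus the temperature times the third, make the electronic barrier a free energy of activation. A barrier of 10.9 kcal/mol in free energy stands beside this step's electronic barrier of 13.1 kcal/mol: the correction is -2.2 kcal/mol. Taken alone the entropy term amounts to -0.5 kcal/mol; with one molecule, translation is kept and rotation nearly so, and what changes is vibration. Over 36 counted steps of the class: a median correction of -1.8 kcal/mol, -2.1 kcal/mol to -0.8 kcal/mol for four in five; this step's correction lies under that range. With only the electronic barrier of a further step in hand: take off 1.8 kcal/mol, keep 1.0 kcal/mol as margin; at least four of five counted steps lay inside. For this step the median correction gives 11.3 kcal/mol, the computed barrier 10.9 kcal/mol: a gap of 0.4 kcal/mol, inside the margin; the margin is the longer of that range's two sides from the median, so a step beyond the end nearer the median can still lie inside it. This step's electronic barrier is better taken from ωB97M-V/def2-TZVP, which on the same geometries gives 23.5 kcal/mol.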